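How close can somebody come to this transition state with nothing but the drawn structures in hand?

Begin with what the forecaster could see, and what not. It saw this reaction, along with the bonds that change, the level and the medium: `[CH:3]#[N+:7][CH2-:6].O=[N+]([O-])c1ccc([C:5]#[CH:8])cc1>>O=[N+]([O-])c1ccc([C:5]2=[CH:8][CH2:6][N:7]=[CH:3]2)cc1`. It saw no energy, no length and no charge from the calculation. As drawn, from left to right, this step is a 1,3-dipolar cycloaddition of a nitrile ylide to an alkyne. Partner A is `[CH:3]#[N+:7][CH2-:6]`, which bears C3, C6 and N7, and partner B is `[CH:8]#[C:5]c1ccc([N+](=O)[O-])cc1`, which bears C5 and C8.

Read the drawing slowly, atom by atom. In partner A the nitrogen N7 stands between two carbons and carries the formal positive charge. C3 is joined to N7 by a triple bond and carries one hydrogen, while C6 is a methylene end with the formal negative charge. Partner B is a benzene ring with a nitro group at one end and the alkyne at the para position. C5 bears that ring, and C8 is the terminal carbon with its hydrogen. Two bonds form, C3-C5 and C6-C8. The product as drawn holds a five-membered ring. On that product side, C5 and C8 are doubly bonded, and so are N7 and C3.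

Now follow the forecaster from those structures. The forecaster reasoned that partner A would be a nucleophilic dipole with a high-lying occupied orbital, and, probably mistakenly, that the largest lobe of that orbital would sit on C6; in this nitrile ylide that lobe is usually placed on the nitrile carbon, C3. The forecaster reasoned that the nitro group would pull electron density out of the triple bond of partner B and lower its empty orbital. It thought the largest lobe of the empty orbital would sit on C8. The forecaster concluded that the main interaction should run between C6 and C8, and that this bond should be clearly shorter than C3-C5. It expected C3-C5 to stay long. The forecaster argued that the gap between those orbitals should be small and that the barrier should be low. The forecaster reasoned that the ring closure should release a great deal of energy, so the transition state should lie early, with both forming bonds still long.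

Turn now to the calculation, and start with the shape of the path. The path runs in one stage, and its saddle point has a single imaginary frequency of 389i cm-1. Within that motion the two forming bonds have these shares: C6-C8 makes up 68% of the stretching of the two forming bonds in the imaginary mode, and C3-C5 makes up 32% of the stretching of the two forming bonds in the imaginary mode.

Next come the distances at the saddle point, beginning with the bond from the methylene end to the terminal alkyne carbon. The optimised structure has a C6-C8 distance of 2.35 Å at the transition state, and the forecast of 2.25 Å for C6-C8 is 0.10 Å shorter than the calculated value and counts as a hit. The bond from the nitrile carbon to the ring-bearing alkyne carbon comes next, with a C3-C5 distance of 2.57 Å. The forecast of 2.60 Å for C3-C5 is 0.03 Å longer than the calculated value and counts as a hit. For scale, the finished ring has a C3-C5 distance of 1.48 Å at the product end of the path and a C6-C8 distance of 1.50 Å.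

Distances alone leave open how far the electrons have moved, so we need a second measure. Here the charges are IAO charges and the bond orders are of Wiberg's kind, in the IAO basis, at B3LYP-D3(BJ)/def2-SVP. The two new bonds stand at C6-C8 with a bond order of 0.25 at the transition state and C3-C5 with a bond order of 0.16. The bonds present from the start stand at C5-C8 with a bond order of 2.58 and N7-C6 with a bond order of 1.45. Progress can be put as a percentage too: C6-C8 has made 24% of its change in bond order, and C3-C5 has made 15% of its change in bond order. On average the two forming bonds stand at 19% of their change in bond order. Set against each other, the two bonds give a synchronicity of 0.76 at the transition state. Along the path C3-C5 lags behind C6-C8. How far along the path does that place the saddle point? The blind forecast that the transition state would be early holds: the saddle point is early.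

What about charge? Partner A has given up 0.15 e of charge at the transition state, and partner B has taken up 0.15 e of charge at the transition state. Look at the two ends of the dipole, one atom at a time. The path starts with C3 with a charge of -0.22 e at the reactant end of the path and then reaches C3 with a charge of -0.11 e at the transition state. The methylene end starts as C6 with a charge of -0.27 e at the reactant end of the path and then stands as C6 with a charge of -0.22 e at the transition state.

Only the energies remain, and one convention covers them: the level is ωB97M-V/def2-TZVP//B3LYP-D3(BJ)/def2-SVP in the gas phase, the energies are given in electronic energy and a barrier is counted from the separated molecules, unless something else is named. Begin with the frontier orbitals of the separate partners, where the calculation places the HOMO of partner A at -5.8 eV at B3LYP-D3(BJ)/def2-SVP and the LUMO of partner B at -2.8 eV at B3LYP-D3(BJ)/def2-SVP. Across the two possible pairings, the gap from the HOMO of partner A to the LUMO of partner B at B3LYP-D3(BJ)/def2-SVP, 3.0 eV, is smaller than the gap from the HOMO of partner B to the LUMO of partner A at B3LYP-D3(BJ)/def2-SVP, 6.9 eV. For the whole step there is a reaction energy that comes to -95.3 kcal/mol in electronic energy between the separate, relaxed molecules of the two sides at ωB97M-V/def2-TZVP//B3LYP-D3(BJ)/def2-SVP in the gas phase. On the medium, at B3LYP-D3(BJ)/def2-SVP, in electronic energy, a conductor-like polarizable continuum model of acetonitrile in place of the gas phase raises the barrier, counted from the separated molecules, by 1.1 kcal/mol. With the other continuum setting, at B3LYP-D3(BJ)/def2-SVP, in electronic energy, the SMD (solvation model based on density) continuum model of acetonitrile in place of the gas phase moves the barrier, counted from the separated molecules, by 0.8 kcal/mol: the two values count as about the same. And the height of the climb itself? Keeping the structures of the saddle point and of the minima on both sides as B3LYP-D3(BJ)/def2-SVP gave them, the barrier in electronic energy above the separated molecules in the gas phase is 4.7 kcal/mol at B3LYP-D3(BJ)/def2-SVP, 8.4 kcal/mol at B3LYP/6-31G(d), 3.2 kcal/mol at B3LYP-D3(BJ)/6-31G(d), 7.6 kcal/mol at ωB97X-D/6-311+G(d,p) and 7.6 kcal/mol at ωB97M-V/def2-TZVP. The blind forecast of 5.5 kcal/mol for the barrier in electronic energy above the separated molecules at ωB97M-V/def2-TZVP//B3LYP-D3(BJ)/def2-SVP in the gas phase lies 2.1 kcal/mol under the calculated value.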